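`Cl/[CH:2]=[CH:7]/[CH:3]=[CH2:1].O=C1OC(=O)[CH:5]=[CH:8]1>>O=C1OC(=O)[C@@H:5]2[C@H:2](Cl)[CH:7]=[CH:3][CH2:1][C@H:8]12`

`C/[CH:2]=[CH:7]/[CH:3]=[CH2:1].O=C1OC(=O)[CH:5]=[CH:8]1>>C[C@@H:2]1[CH:7]=[CH:3][CH2:1][C@@H:8]2C(=O)OC(=O)[C@H:5]12`

Each of the two reactions drawn here, read from left to right, is a Diels-Alder reaction.

The chloro member and the methyl member share the same dienophile, maleic anhydride, a five-membered ring of two carbonyl carbons, one ring oxygen and the alkene carbons C5 and C8. Both also share the same diene skeleton, a four-carbon chain running C1, C3, C7, C2, with C1 as a bare methylene end. The bond changes are the same in each case. Two new carbon-carbon bonds form: C1-C8 and C2-C5. No bond breaks outright. C1-C3 drops to a single bond, C7-C2 drops to a single bond, C8-C5 drops to a single bond, and C3-C7 rises to a double bond.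

The one thing changed is the group on C2, the diene end that takes up the C2-C5 bond: the chloro member carries a chlorine atom there, the methyl member a methyl group. That group sits directly on a reacting atom. Each product is a bicyclic anhydride. The anhydride ring survives, now fused at C5 and C8 to a new six-membered carbocycle of C1, C3, C7, C2, C5 and C8, with its one double bond between C3 and C7. The chlorine or methyl group ends up on C2, next to the ring-fusion carbon C5.

Gaps of 1.0 kcal/mol or less are left uncalled; both members' barriers are counted from the separated molecules; both levels use one set of geometries, optimised at B3LYP-D3(BJ)/def2-SVP; all barriers here are electronic energies in the gas phase.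

At B3LYP-D3(BJ)/def2-SVP the calculation gives 6.7 kcal/mol for the chloro member and 4.1 kcal/mol for the methyl member; between the two lies a gap of 2.6 kcal/mol, the methyl member being the lower.

The chloro member's barrier stands at 11.2 kcal/mol and the methyl member's at 8.4 kcal/mol at B3LYP-D3(BJ)/def2-TZVP: the two lie 2.8 kcal/mol apart, and the methyl member has the lower barrier.

Between B3LYP-D3(BJ)/def2-SVP and B3LYP-D3(BJ)/def2-TZVP the two barriers move by +4.5 kcal/mol (the chloro member) and +4.3 kcal/mol (the methyl member); taken as the methyl member's barrier less the chloro member's, the gap is -2.6 kcal/mol at B3LYP-D3(BJ)/def2-SVP and -2.8 kcal/mol at B3LYP-D3(BJ)/def2-TZVP, a move of 0.2 kcal/mol.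

Taking the counted pairs of the class together, 3,505 pairs of 3,749 reactions, the same change of level moves a barrier by 4.1 kcal/mol in the median and a pair's gap by 0.3 kcal/mol, sizes without sign; eight of ten gaps move by 0.7 kcal/mol or less; counted over the 2,051 pairs whose gap is called at B3LYP-D3(BJ)/def2-SVP: the same order at B3LYP-D3(BJ)/def2-TZVP in 1,809, the other order in 2, too close to call in 240; this pair is among those counted.

If a further pair of this class is in question, what the gap is at B3LYP-D3(BJ)/def2-SVP serves as the estimate at B3LYP-D3(BJ)/def2-TZVP, and eight of ten stay within 0.7 kcal/mol of that; the barriers themselves move at least twice as far: 4.1 kcal/mol in the median against 0.3 kcal/mol; what is counted is what the change of level does to a pair's gap, not the error of either level.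

This pair's gap moves by 0.2 kcal/mol, within the allowance of 0.7 kcal/mol; and the order stands: the lower barrier is the methyl member's at B3LYP-D3(BJ)/def2-SVP and at B3LYP-D3(BJ)/def2-TZVP.

How often such an estimate holds was counted on some computed cases of the class; for further cases it may hold less often.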